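`C[C:1](C)=[S+:5][O-:7].O=C/[CH:6]=[CH:2]/c1ccco1`

What changes in this reaction when the ethyl group on C2 of the aldehyde is replaced by a 2-furyl group?

Begin with the bonds that have to be made and broken. C1-C6 and O7-C2 are the two new bonds, and they close a five-membered ring of C1, S5, O7, C2 and C6. C1-S5 drops to a single bond, and C6-C2 drops to a single bond as well. With the 2-furyl group the reaction is `C[C:1](C)=[S+:5][O-:7].O=C/[CH:6]=[CH:2]/c1ccco1>>C[C:1]1(C)[S:5][O:7][C@@H:2](c2ccco2)[C@@H:6]1C=O`, and with the ethyl group it is `C[C:1](C)=[S+:5][O-:7].CC/[CH:2]=[CH:6]/C=O>>CC[C@@H:2]1[O:7][S:5][C:1](C)(C)[C@H:6]1C=O`. The sulfur partner, `CC(C)=[S+][O-]`, is the same in both.

The two reactions differ in the group on C2 and in nothing else. That group sits directly on an atom that receives a new bond: C2 is the carbon that bonds to O7. Three questions are open. How high is the barrier with each group? What do the two transition states look like? Where does each reaction end?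

Take the barrier to begin with. Barriers are counted from the separated molecules; unless something else is named they are given in electronic energy, in the gas phase, at ωB97M-V/def2-TZVP//B3LYP-D3(BJ)/def2-SVP. Each member's transition state is the exo one; the endo paths are not compared here. For this one change of group, from the ethyl member to the 2-furyl member the barrier in electronic energy above the separated molecules at ωB97M-V/def2-TZVP//B3LYP-D3(BJ)/def2-SVP in the gas phase goes up by 1.8 kcal/mol, from 19.4 kcal/mol to 21.2 kcal/mol.

Now the transition states, bond by bond. The group stands on C2. The bond to ask about next is O7-C2, the new bond at that very carbon. How long is it with each group? In the calculation, O7-C2 at the transition state of the 2-furyl member, 2.12 Å, is longer than that bond at the transition state of the ethyl member, 1.96 Å. Then comes C1-C6, the new bond at C6, the neighbour of C2. Here C1-C6 at the transition state of the 2-furyl member, 2.19 Å, is shorter than that bond at the transition state of the ethyl member, 2.39 Å.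

One convention for what comes now: bond orders are Wiberg bond orders in the IAO basis, at B3LYP-D3(BJ)/def2-SVP. How far have the two forming bonds come? The mean share of their change in bond order that the two forming bonds have made at the transition state of the ethyl member, 38%, and that at the transition state of the 2-furyl member, 39%, are about the same. Where on the path does that put the transition states? The transition state is early in both members. How evenly do the two forming bonds change? Between the two members, the synchronicity at the transition state of the 2-furyl member, 0.92, is larger than that at the transition state of the ethyl member, 0.81.

Where does each reaction end? For the ends of the two paths, the reaction energy in electronic energy between the separate, relaxed molecules of the two sides at ωB97M-V/def2-TZVP//B3LYP-D3(BJ)/def2-SVP in the gas phase for the 2-furyl member, -22.3 kcal/mol, is higher than that for the ethyl member, -27.8 kcal/mol. A second pair of barriers stands beside the first: the barrier in electronic energy above the separated molecules at B3LYP-D3(BJ)/def2-SVP in the gas phase for the 2-furyl member, 10.1 kcal/mol, is higher than that for the ethyl member, 8.2 kcal/mol.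

Which C1-C6 distance at the transition state goes with the lower barrier in this pair?

In this pair the lower barrier in electronic energy above the separated molecules at ωB97M-V/def2-TZVP//B3LYP-D3(BJ)/def2-SVP in the gas phase goes with the longer C1-C6 distance at the transition state.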